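The ethyl member is drawn as `CC[C:7]1=[CH:9][CH:2]=[CH:4][C@@H:6]1[B:3](OC)OC>>CC[C@@:7]1([B:3](OC)OC)[CH:9]=[CH:2][CH:4]=[CH:6]1`, and the 4-pyridyl member as `CO[B:3](OC)[C@H:6]1[CH:4]=[CH:2][CH:9]=[C:7]1c1ccncc1>>CO[B:3](OC)[C@@:7]1(c2ccncc2)[CH:6]=[CH:4][CH:2]=[CH:9]1`. The two reactions drawn here belong to one class: read from left to right, each is a [1,5]-sigmatropic shift of a boryl group around a cyclopentadiene ring.

Both reactions keep the same five-membered carbon ring and the same boryl group, in which the boron atom B3 carries two methoxy groups. Each reactant is a cyclopentadiene with C6 as its one saturated ring carbon: C6 bears a hydrogen and B3, and its ring neighbours are C4 and C7. The other ring atoms run C7, C9, C2, C4, with double bonds drawn at C7-C9 and C2-C4. In each reaction the new bond B3-C7 forms and the bond B3-C6 breaks. In the same step, C7-C9 drops to a single bond, C2-C4 drops to a single bond, C6-C4 rises to a double bond and C9-C2 rises to a double bond. The one group that differs stands on C7: the ethyl member carries an ethyl group there, and the 4-pyridyl member carries a pyridine ring, joined through the ring carbon opposite its nitrogen. C7 is itself a reacting atom: the new bond to boron ends there, and C6, where the old bond to boron breaks, is its ring neighbour. Each product is a cyclopentadiene with C7 as its saturated ring carbon, which bears B3 and the ethyl or 4-pyridyl group and carries no hydrogen.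

The barriers are told in electronic energy, in the gas phase; either member's barrier starts from the reactant at its lowest located minimum; no structure is optimised anew for either level: the geometries are those of B3LYP-D3(BJ)/def2-SVP; no lower barrier is named where the two lie within 1.0 kcal/mol. The barriers at B3LYP/def2-SVP are 20.8 kcal/mol for the ethyl member and 22.4 kcal/mol for the 4-pyridyl member; between the two lies a gap of 1.6 kcal/mol, the ethyl member being the lower. The ethyl member comes to a barrier of 20.6 kcal/mol at B3LYP-D3(BJ)/def2-SVP, the 4-pyridyl member to one of 21.9 kcal/mol: the ethyl member has the lower one, by 1.3 kcal/mol. The barriers move by -0.2 kcal/mol for the ethyl member and by -0.5 kcal/mol for the 4-pyridyl member between B3LYP/def2-SVP and B3LYP-D3(BJ)/def2-SVP; the 4-pyridyl member's barrier less the ethyl member's makes a gap of +1.6 kcal/mol before the change and of +1.3 kcal/mol after, a move of 0.3 kcal/mol. Taking the counted pairs of the class together, 71 pairs of 53 reactions, the sizes of the moves have these medians: 0.5 kcal/mol for a barrier, 0.3 kcal/mol for a gap; for eight of ten gaps the move is 0.7 kcal/mol or less; of the 38 pairs whose gap is called at B3LYP/def2-SVP, the order is kept at B3LYP-D3(BJ)/def2-SVP by 35, turned round by none and too close to call for 3; this pair is one of those counted. If a further pair of this class is in question, the gap at B3LYP-D3(BJ)/def2-SVP is usually found within 0.7 kcal/mol of the gap at B3LYP/def2-SVP; a single barrier moves further, though by less than twice as much: 0.5 kcal/mol in the median against 0.3 kcal/mol; none of these numbers says how accurate either level is. This pair's own move of the gap, 0.3 kcal/mol, lies within the 0.7 kcal/mol of eight in ten; the pair's order holds: the ethyl member has the lower barrier at B3LYP/def2-SVP and at B3LYP-D3(BJ)/def2-SVP.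

How often such an estimate holds was counted on some computed cases of the class; for further cases it may hold less often.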